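`C[C@H:5]1[O:3][C:2](=O)[CH2:8][CH:7]=[C:4]1C1CC1`

Start with what you can read off the drawing. C5 carries a methyl group and a hydrogen, and it is bonded to the ring oxygen O3. Its neighbour C4 carries a cyclopropyl group and stands in a double bond to C7. On the other side of O3 sits C2, the carbonyl carbon of the ester group, and C2 is bonded to the methylene carbon C8, which in turn is bonded to C7. The ester group is built into the ring. Count round that ring and you get six atoms.

Here is the step as drawn: `C[C@H:5]1[O:3][C:2](=O)[CH2:8][CH:7]=[C:4]1C1CC1>>C/[CH:5]=[C:4](\C1CC1)[CH:7]=[CH2:8].O=[C:2]=[O:3]`. As drawn, from left to right, this step is a retro-hetero-Diels-Alder loss of carbon dioxide from a 3,6-dihydro-2-pyranone to a diene.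

What has to happen to the bonds? Compare the two sides atom by atom. On the right you find two molecules, a diene and carbon dioxide. C8-C2 breaks and C5-O3 breaks, so two bonds break and the six-membered ring opens. C2 and O3 leave as carbon dioxide, where O3-C2 rises to a double bond. In the diene, C8-C7 rises to a double bond, C4-C5 rises to a double bond, and C7-C4 drops to a single bond. The methyl group stays on C5 and the cyclopropyl group stays on C4.

What would you predict from the structures alone? The forecaster reasoned that the two breaking bonds were unequal. Breaking C5-O3 should build up partial positive charge at C5. The methyl group and the cyclopropyl group on C4 should stabilise that charge. C5-O3 was therefore expected to stretch first and further, with C8-C2 lagging. The forecaster pictured a single concerted path with one barrier and no intermediate. The forecaster reasoned that the large stretch of C5-O3 would make the transition state central. The forecaster thought that the groups on C5 and C4 should lower the barrier somewhat relative to the unsubstituted parent. Keep those ideas in mind as we walk.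

Now take the path from the reactant end. What follows is electronic energy at B3LYP-D3(BJ)/def2-SVP in the gas phase wherever nothing else is named, with each barrier counted from the minimum at the reactant end of the path. The bond orders are of Wiberg's kind, in the IAO basis. The two bonds to watch are C8-C2 and C5-O3, and you read each by its length and its bond order. 3% into the stretch of the path in which the bonds change, the electronic energy at B3LYP-D3(BJ)/def2-SVP in the gas phase stands at 13.6 kcal/mol above the minimum at the reactant end of the path; C8-C2 is 1.53 Å long (bond order 0.94), C5-O3 is 1.62 Å long (0.82).

Where is the saddle point in all this? The transition state comes at 53% of the stretch of the path in which the bonds change. Look at the same two bonds there. 53% into the stretch of the path in which the bonds change, the electronic energy at B3LYP-D3(BJ)/def2-SVP in the gas phase stands at 36.5 kcal/mol above the minimum at the reactant end of the path; C8-C2 is 1.76 Å long (bond order 0.63), C5-O3 is 2.22 Å long (0.25). At the transition state, C5-O3 is further along than C8-C2.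

How high is the climb? The calculation gives a barrier of 36.5 kcal/mol in electronic energy above the minimum at the reactant end of the path at B3LYP-D3(BJ)/def2-SVP in the gas phase. Beside it stands a barrier of 42.2 kcal/mol in electronic energy above the minimum at the reactant end of the path at ωB97M-V/def2-TZVP//B3LYP-D3(BJ)/def2-SVP in the gas phase. The blind forecast of 32.0 kcal/mol for the barrier in electronic energy above the minimum at the reactant end of the path at B3LYP-D3(BJ)/def2-SVP in the gas phase lies 4.5 kcal/mol under the calculated value. As for the position of the saddle point, the blind forecast that the transition state would be central holds: judged by how far the bond changes have come, the transition state is central.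

Do the two bonds change together or one after the other? Follow each bond in turn along the path. C5-O3 reaches half of its change at 39% of the stretch of the path in which the bonds change; C8-C2 reaches half of its change at 62% of that stretch. The blind forecast that C5-O3 would change before C8-C2 along the path holds: along the path C8-C2 lags behind C5-O3.

And the shape of the path? The forecast that the path would run in one stage holds: the path runs in one stage.

Now look once more at the two breaking bonds. 99% into the stretch of the path in which the bonds change, the electronic energy at B3LYP-D3(BJ)/def2-SVP in the gas phase stands at 18.1 kcal/mol above the minimum at the reactant end of the path; C8-C2 is 2.40 Å long (bond order 0.08), C5-O3 is 2.49 Å long (0.02). At 99% of that stretch the path is not yet at its end: the energy there lies 17.0 kcal/mol above the minimum at the product end of the path. The whole step comes to a reaction energy of 1.1 kcal/mol in electronic energy between the minima at the two ends of the path at B3LYP-D3(BJ)/def2-SVP in the gas phase.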